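How close did a forecast from the structures alone come to the barrier and the transition state of this step?

The forecaster could see the structures, the bonds that change, the level and the medium, and it could see no number of the calculation. You can stand in the same place. Here is the same drawing: `O=[c:2]1[o:7][c:8](-c2ccc(C(F)(F)F)s2)[n:4][s:5]1>>O=[C:2]=[O:7].FC(F)(F)c1ccc([C:8]#[N+:4][S-:5])s1`. The step drawn here, read from left to right, is a loss of carbon dioxide from a 1,3,4-oxathiazol-2-one to a nitrile sulfide.

Let us read the left side slowly. The reactant holds a five-membered ring. Going round it we meet C2, O7, C8, N4 and S5, and then we are back at C2. C2 carries a carbonyl oxygen outside the ring. C8 carries a thiophene ring, and that thiophene ring bears a trifluoromethyl group. Now the right side. C2 has left with O7 and the carbonyl oxygen as carbon dioxide, and C2-O7 is drawn double there. C8, N4 and S5 remain on the thiophene ring as a chain, with a triple bond drawn between C8 and N4. The drawing puts a formal positive charge on N4 and a formal negative charge on S5. Two bonds break, C8-O7 and S5-C2, and no new bond joins the two fragments.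

With only that in hand, what can one reason? The forecaster reasoned that breaking this ring would cost real energy. It expected the thiophene ring on C8 to lower the barrier somewhat by conjugation with the developing triple bond. The trifluoromethyl group should counteract this slightly, and the forecaster judged the net effect to be small. From these points the forecaster inferred a value for the climb.

Then came the two ring bonds. The forecaster expected them to break in one concerted but asynchronous event. It reasoned that S5-C2 would be the weaker and longer bond, and it expected that bond to be much more advanced at the transition state. C8-O7 should be the stronger and shorter bond, and it should stretch only moderately as C8 began to acquire triple-bond character to N4. The whole step should cost only a mild amount of enthalpy, and the forecaster concluded that the transition state would be central.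

Now let us turn to the calculation. The level is ωB97M-V/def2-TZVP//B3LYP-D3(BJ)/def2-SVP in the gas phase and the energies are given in enthalpy, unless something else is named; a barrier is counted from the minimum at the reactant end of the path. The saddle point has a single imaginary frequency of 440i cm-1, and the path runs in one stage.

Take the climb next. The step needs a barrier in enthalpy above the minimum at the reactant end of the path at ωB97M-V/def2-TZVP//B3LYP-D3(BJ)/def2-SVP in the gas phase that comes to 42.1 kcal/mol. The blind forecast of 32.0 kcal/mol for the barrier in enthalpy above the minimum at the reactant end of the path at ωB97M-V/def2-TZVP//B3LYP-D3(BJ)/def2-SVP in the gas phase came out 10.1 kcal/mol too low.

Now the carbon-oxygen bond of the ring. The optimised structures have C8-O7 measuring 1.36 Å at the reactant end of the path and C8-O7 measuring 2.02 Å at the transition state. The forecast of 1.80 Å for C8-O7 came out 0.22 Å too short.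

The sulfur-carbon bond comes up in the same way. Here the structures have S5-C2 measuring 1.80 Å at the reactant end of the path and S5-C2 measuring 2.23 Å at the transition state. The forecast of 2.35 Å for S5-C2 came out 0.12 Å too long, which counts as a hit.

Back at the imaginary mode, we can ask how the motion is shared between these two bonds. C8-O7 makes up 58% of the stretching of the two breaking bonds in the imaginary mode, and S5-C2 makes up 42% of the stretching of the two breaking bonds in the imaginary mode.

Lengths are one measure, and there are two others. Bond orders are Wiberg bond orders in the IAO basis and charges are IAO charges, at B3LYP-D3(BJ)/def2-SVP. Let us take the charges at both ends of the climb, atom by atom. The ring oxygen starts as O7 with a charge of -0.29 e at the reactant end of the path and reaches O7 with a charge of -0.42 e at the transition state. The sulfur starts as S5 with a charge of 0.36 e at the reactant end of the path and reaches S5 with a charge of 0.11 e at the transition state. The carbonyl carbon starts as C2 with a charge of 0.37 e at the reactant end of the path and reaches C2 with a charge of 0.52 e at the transition state.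

Then come the bond orders at the saddle point. The bond order of C8-O7 at the transition state, 0.28, is smaller than that of S5-C2, 0.50. Beside these stand a bond order of 2.19 for C8-N4 at the transition state and a bond order of 1.55 for C2-O7.

How far has each breaking bond come from its start? C8-O7 has covered 73% of the way to its product bond order, and S5-C2 has covered 52% of the way to its product bond order. So C8-O7 leads, and the forecast that S5-C2 would be much more advanced does not hold. On average the two breaking bonds stand at 62% of their change in bond order. The blind forecast that the transition state would be central does not hold: this is a late transition state.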